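`CCC(=O)[N-:4][N+:3](C)=[CH2:8].c1cc([C:6]#[CH:7])co1>>CCC(=O)[N:4]1[N:3](C)[CH2:8][CH:7]=[C:6]1c1ccoc1`

`CCC(=O)[N-:4][N+:3](C)=[CH2:8].FC(F)[C:6]#[CH:7]>>CCC(=O)[N:4]1[N:3](C)[CH2:8][CH:7]=[C:6]1C(F)F`

Each of the two reactions drawn here, read from left to right, is a 1,3-dipolar cycloaddition of an azomethine imine to an alkyne.

Both reactions start from the same azomethine imine, `[CH2:8]=[N+:3](C)[N-:4]C(=O)CC`. Its reacting chain of three atoms runs C8, N3, N4. C8 is a methylene carbon joined by a double bond to N3; N3 carries a methyl group and a formal positive charge, and N4 carries a propanoyl group and a formal negative charge. The other molecule in each case is a terminal alkyne, with a triple bond C7-C6 whose end atom C7 bears one hydrogen. In the 3-furyl member and in the difluoromethyl member alike, two bonds form, C8-C7 and N4-C6, and no bond breaks. C8-N3 drops to a single bond, and the drawn product has no formal charges on N3 and N4. C7-C6 is a triple bond in the alkyne and a double bond in the product. The one group that differs stands on C6, an atom that gains a bond. In the 3-furyl member that group is a furan ring joined to C6 through a ring carbon; in the difluoromethyl member it is a single carbon bearing two fluorine atoms and one hydrogen. Each product holds a five-membered ring. Its atoms are N4, N3, C8, C7 and C6, in that order around the ring. The methyl group remains on N3, the propanoyl group on N4, and the group that differs on C6.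

One set of geometries, from the gas phase, serves both media; a gap is called only where it is larger than 1.0 kcal/mol; every barrier below is an electronic energy at B3LYP-D3(BJ)/def2-SVP; the zero of both barriers is the separated molecules.

For the 3-furyl member the barrier in the gas phase is 6.9 kcal/mol, for the difluoromethyl member it is 3.8 kcal/mol; the gap is 3.1 kcal/mol, and the lower barrier is the difluoromethyl member's.

The 3-furyl member comes to a barrier of 7.9 kcal/mol in a conductor-like polarizable continuum model of toluene, the difluoromethyl member to one of 5.2 kcal/mol; between the two lies a gap of 2.7 kcal/mol, the difluoromethyl member being the lower.

From the gas phase to the conductor-like model of toluene the 3-furyl member's barrier moves by +1.0 kcal/mol and the difluoromethyl member's by +1.4 kcal/mol; the gap, the difluoromethyl member's barrier less the 3-furyl member's, goes from -3.1 kcal/mol to -2.7 kcal/mol: a move of 0.4 kcal/mol.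

Over 150 counted pairs, made of 171 reactions of this class, the sizes of the moves have these medians: 1.8 kcal/mol for a barrier, 0.3 kcal/mol for a gap; for eight of ten gaps the move is 0.7 kcal/mol or less; taken over the 104 pairs whose gap is called in the gas phase: the same order in the conductor-like model of toluene in 92, the other order in none, too close to call in 12; this pair is among those counted.

Should a further pair of this class come up, carry the gap over from the gas phase to the conductor-like model of toluene unchanged and allow 0.7 kcal/mol, which covers eight cases of ten; a barrier by itself moves by 1.8 kcal/mol in the median, at least twice as far as a gap (0.3 kcal/mol); these numbers leave aside how near the continuum model comes to the truth.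

Worked on this pair: a move of 0.4 kcal/mol, within the allowance of 0.7 kcal/mol; and the order stands: the lower barrier is the difluoromethyl member's in the gas phase and in the conductor-like model of toluene.

How often such an estimate holds was counted on some computed cases of the class; for further cases it may hold less often.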